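Which bonds have to be made and broken in `Cc1ccc([N:7]=[N+:6]=[N-:8])cc1.C[C:1]1=[CH:5]C1>>Cc1ccc([N:7]2[N:6]=[N:8][C@H:5]3C[C@@:1]23C)cc1`? The step drawn here, read from left to right, is a 1,3-dipolar cycloaddition of an azide to an alkene.

Two bonds form, N7-C1 and N8-C5, and no bond is drawn as breaking. C1-C5 drops to a single bond, and so does N7-N6. N6-N8 is drawn double on both sides of the arrow.

What does the azide bring to these bonds? Its chain of three nitrogens runs N7, N6, N8. N7 is the nitrogen bonded to the benzene ring, which carries a methyl group at the ring position opposite N7. N6, in the middle of the chain, bears the formal positive charge. N8, at the open end, bears the formal negative charge and has no substituent.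

What does the alkene bring? It is a cyclopropene: a ring of three carbons, made up of C1, C5 and a methylene carbon, with the double bond C1-C5 inside the ring. C1 carries a methyl group and no hydrogen. C5 carries one hydrogen. The two alkene carbons therefore differ in what they bear.

Which end of the azide meets which carbon? The substituted nitrogen N7 is joined to the methyl-bearing C1, and the open end N8 is joined to C5, the carbon with the hydrogen.

What is new in the product? A five-membered ring of N7, N6, N8, C5 and C1 now shares the C1-C5 edge with the three-carbon ring, which stays closed. N7 bears the benzene ring, N6 and C1, and the formal charges are gone. C1 keeps its methyl group and C5 its hydrogen, and both are drawn as stereocentres.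

Gas phase, electronic energies, barriers from the separated molecules; the geometries come from B3LYP-D3(BJ)/def2-SVP. -2.7 kcal/mol: by so much this step's barrier moves from M06-2X/def2-TZVP, 17.8 kcal/mol, to ωB97M-V/def2-TZVP, 15.1 kcal/mol. That move has a median of -2.4 kcal/mol in its class (443 steps computed alike) and runs from -2.7 kcal/mol to -1.9 kcal/mol in eight of ten: this step lies at the lower edge of that span. Add the class's median to a barrier at M06-2X/def2-TZVP: in eight of ten or more of these steps the sum lay within 0.5 kcal/mol of the barrier at ωB97M-V/def2-TZVP; on a next step of the class allow for as much. This step's own sum, 15.4 kcal/mol, misses its barrier at ωB97M-V/def2-TZVP by 0.3 kcal/mol: within the allowance.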